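The forecaster pictured one cyclic motion on seeing the structures, with a cyano group and a hydrogen passing from a saturated nitrile to an aldehyde. The forecaster reasoned that the nitrile would have to give up two single bonds with no double bond of its own to help. It reasoned that the cyano group would ease the migration somewhat by steadying carbanion-like character on the migrating carbon. The forecaster argued that the bonds between the heavy atoms should stretch before the new ones could engage. From this it expected a very costly climb and a late transition state. The hydrogen was expected to be past the midpoint of its way to oxygen, and the new carbon-carbon bond was expected to be still somewhat long.

What has to be known before any of this can be tested? To begin with, who is who: partner A is `[CH3:9][CH2:6][C:5]#N`, which bears C5, C6, H9 and C9, and partner B is `C=C(C)[CH:3]=[O:7]`, which bears C3 and O7. The whole change, as drawn, is `C=C(C)[CH:3]=[O:7].N#[C:5][CH2:6][CH3:9]>>[CH2:9]=[CH2:6].C=C(C)[CH:3]([OH:7])[C:5]#N`. C5-C3 forms and H9-O7 forms. C6-C5 breaks and C9-H9 breaks. Ethylene is set free from C6 and C9, and the cyanohydrin remains. The reacting atoms C3, O7, H9, C9, C6 and C5 make a ring of six atoms at the transition state.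

How close has the cyano carbon come to the carbonyl carbon at the saddle point? The optimised structure has C5-C3 at 1.79 Å at the transition state, against C5-C3 at 1.49 Å at the product end of the path. The blind forecast of 2.15 Å for C5-C3 at the transition state came out 0.36 Å too long.

Where is the hydrogen? In the same structure one finds H9-O7 at 1.15 Å, while the bond it is leaving appears as C9-H9 at 1.40 Å. On this second distance, the forecast of 1.25 Å for H9-O7 came out 0.10 Å too long, which counts as a hit.

What moves when the saddle point is crossed? The calculation finds a single imaginary frequency of 1276i cm-1. Within that mode, of the stretching of the four forming and breaking bonds in the imaginary mode, C9-H9 makes up 52%, and of the stretching of the four forming and breaking bonds in the imaginary mode, H9-O7 makes up 44%.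

How high is the climb? A convention must be fixed for that: the level is B3LYP-D3(BJ)/def2-SVP in the gas phase and the energies are given in electronic energy, unless something else is named; a barrier is counted from the complex of the two partners. The computed path then shows a barrier in electronic energy above the complex of the two partners at B3LYP-D3(BJ)/def2-SVP in the gas phase that comes to 72.6 kcal/mol. As for the height, the blind forecast of 62.0 kcal/mol for the barrier in electronic energy above the complex of the two partners at B3LYP-D3(BJ)/def2-SVP in the gas phase came out 10.6 kcal/mol too low. The other end of the path lies at a reaction energy in electronic energy between the minima at the two ends of the path at B3LYP-D3(BJ)/def2-SVP in the gas phase that comes to 23.7 kcal/mol.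

How far along are the bonds at the top? A length alone leaves that open, and a second measure is needed: by bond order is meant the Wiberg bond order in the IAO basis, by charge the IAO charge. For the two new bonds, C5-C3 has made 60% of its change in bond order at the transition state, and H9-O7 has made 61% of its change in bond order. For the two old ones, C9-H9 has made 63% of its change in bond order, and C6-C5 has made 36% of its change in bond order. By this measure C6-C5 lags behind both new bonds, so the guess that the bonds between the heavy atoms would stretch first does not hold. Over the whole set, the four forming and breaking bonds have made 55% of their change in bond order on average. That brings the question of where the saddle point sits on the path: the blind forecast that the transition state would be late does not hold: this is a central transition state. This step's barrier is better taken from ωB97M-V/def2-TZVP, which on the same geometries gives 81.0 kcal/mol.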